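`CCc1c([C:2](CC)=[O:5])nnc2c(Br)cnn12.[IrH+:4]<-1<-2<-3<-4<-5([O:7]CC[NH:6]5C)<-[cH-]5[cH]4[cH]1[cH]2[cH]35`

Start with the organic partner, a ketone whose carbonyl is C2-O5. C2 carries an ethyl group and a fused ring pair, and that is the atom where the action is. The pair joins a six-membered ring to a five-membered ring, sharing a nitrogen and a carbon. The six-membered ring bears a second ethyl group next to the carbon that holds C2, and the five-membered ring bears a bromine. Its partner is a separate iridium complex: `CCc1c([C:2](CC)=[O:5])nnc2c(Br)cnn12.[IrH+:4]<-1<-2<-3<-4<-5([O:7]CC[NH:6]5C)<-[cH-]5[cH]4[cH]1[cH]2[cH]35>>CCc1c([C@H:2](CC)[OH:5])nnc2c(Br)cnn12.[Ir+:4]<-1<-2<-3<-45(<-[cH]6[cH-]4[cH]1[cH]2[cH]63)[O:7]CC[N:6]5C`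

As drawn, the step is a transfer of two hydrogens, one from iridium and one from nitrogen, to a carbonyl group. As the drawing has it, C2-H4 and O5-H6 form while Ir4-H4 and N6-H6 break. The neural network potential OrbMol v2 gave both geometries and energies. The two molecules lie together as a single complex at the start and at the end.

Now the metal. In the starting complex Ir4 bears cyclopentadienyl and an amino alkoxide. The ring ligand has five carbons, each bonded to Ir4. The other ligand runs from O7 through a chain of two carbons to N6, closing a five-membered ring with Ir4. N6 also holds a methyl group and H6, and H4 sits on Ir4. The charges drawn on the metal and on its ring cancel, and the complex is neutral. At the end, C2 is an alcohol carbon bonded to its ethyl group, the ring pair, the former H4 and O5, while N6 keeps its methyl group, its chain and Ir4.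

The drawing leaves me with questions. Which way round do the partners meet? The aromatic ring on C2 faces the ring ligand of Ir4, and the opposite arrangement was not computed. How far along are the moving hydrogens at the saddle point? At the saddle point the hydride lies nearer to carbon than to the metal but still bridges both, and the proton is on the move.

Okay, shapes, point by point. Ir4-H4 moves from 1.58 Å at the outset to 1.99 Å at the top, and N6-H6 is 1.02 Å at the outset and 1.13 Å at the top. On the receiving side, at the top C2-H4 is 1.20 Å, at the finish 1.10 Å, and at the finish O5-H6 measures 0.98 Å. No length is given for O5-H6 at the saddle, where the method is less certain. O5-C2 goes from 1.22 Å at the outset to 1.33 Å at the top and to 1.41 Å at the finish. Over on the metal, at the outset Ir4-N6 is 2.15 Å, at the top 2.09 Å, at the finish 1.95 Å, and Ir4-O7 stands at 1.99 Å at the top, against 2.04 Å at the outset and 1.96 Å at the finish. At the top the angle Ir4-H4-C2 comes to 150°, and the angle N6-H6-O5 measures 170° at the top.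

Energies last. OrbMol v2 was fitted to ωB97M-V/def2-TZVPD; a small network taught at this level on like steps corrected the electronic energies. Zero-point energy is left out of the electronic energies, and a hydrogen moves in this step. Gas-phase electronic energy is meant, measured from the starting form. The step has a barrier that comes to 16.8 kcal/mol. Only one starting arrangement and conformer of the partners was followed. Counted from the start, the final form is 2.1 kcal/mol higher, which leaves 14.7 kcal/mol for the reverse step.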